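`[F:8][C:6][F:4].CC(C)(c1cccc(F)c1)[C:2]#[CH:1]>>CC(C)(c1cccc(F)c1)[C:2]1=[CH:1][C:6]1([F:8])[F:4]`

`[F:8][C:6][F:4].CCOC(=O)C(C)(C)[C:2]#[CH:1]>>CCOC(=O)C(C)(C)[C:2]1=[CH:1][C:6]1([F:8])[F:4]`

The two reactions shown share their class: either one, taken from left to right as drawn, is an addition of a singlet carbene to an alkyne (a cyclopropene forms).

In the 3-fluorophenyl member and the ethoxycarbonyl member alike, the left-hand side holds two separate molecules, and one of them is identical: a carbene whose carbon, C6, carries the fluorine atoms F4 and F8. The other is a terminal alkyne, with hydrogen on C1 and with C2 bonded to a saturated carbon that carries two methyl groups. The right-hand side of each member is one molecule built on a three-membered ring. Its ring atoms are C1, C2 and C6, with both fluorine atoms on C6. The right-hand side has two bonds that the left-hand side lacks, C6-C1 and C6-C2. No pair of atoms bonded on the left-hand side is parted on the right-hand side. What is gone is one of the three bonds between C1 and C2: C1-C2 is drawn triple on the left-hand side and double on the right-hand side. The changed group is the remaining substituent on the saturated carbon: a 3-fluorophenyl ring, attached through a ring carbon, in the 3-fluorophenyl member, and an ethyl ester group, attached through its carbonyl carbon, in the ethoxycarbonyl member. On both sides of each reaction, the group stands further off from the atoms whose bonds change, separated from C2 by that saturated carbon.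

The structures of reactants and products were optimised once, at B3LYP-D3(BJ)/def2-SVP, and their harmonic frequencies come from that level too; lower means further towards the negative; at 1.0 kcal/mol or less apart, two reaction energies are too close to call; only the kind of energy changes; level and medium stay B3LYP-D3(BJ)/def2-SVP and the gas phase; either member's reaction energy is a difference between the separate, relaxed molecules of the two sides: right-hand side less left-hand side; free energy is meant at 298.15 K, with each molecule as an ideal gas at 1 atm; where two molecules become one, the free motion of two is traded for vibration in one, and the entropy so lost puts the reaction energy in free energy above the electronic one.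

In electronic energy, -57.8 kcal/mol is computed as the reaction energy of the 3-fluorophenyl member, -59.4 kcal/mol as that of the ethoxycarbonyl member: a difference of 1.6 kcal/mol, and the ethoxycarbonyl member lies lower.

In free energy the 3-fluorophenyl member shows a reaction energy of -42.0 kcal/mol, the ethoxycarbonyl member one of -43.5 kcal/mol; the two differ by 1.5 kcal/mol, with the ethoxycarbonyl member the lower.

On paper, the ethoxycarbonyl member's reaction forwards and the 3-fluorophenyl member's backwards add up to an exchange, whose energy is the ethoxycarbonyl member's reaction energy less the 3-fluorophenyl member's.

The 3-fluorophenyl member's reaction energy shifts by +15.8 kcal/mol between electronic energy and free energy; the ethoxycarbonyl member's shifts by +15.9 kcal/mol; that takes the difference from -1.6 kcal/mol to -1.5 kcal/mol: a change of 0.1 kcal/mol.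

From 135 reactions of this class 177 pairs were formed and counted: 0.5 kcal/mol is the median size of a difference's change, 15.8 kcal/mol that of a reaction energy's shift; in eight pairs out of ten the change is 1.0 kcal/mol or less; 79 pairs can be ranked in electronic energy, and in free energy the ranking is unchanged in 53, reversed in none and lost, as too close, in 26; this pair is part of that count.

Given a further pair from this class, estimate the difference in free energy by the one in electronic energy; eight times out of ten the two lie within 1.0 kcal/mol; of the 79 ranked pairs the ranking survives in 53; the 0.5 kcal/mol of a difference compares with 15.8 kcal/mol for a reaction energy on its own: at least double; what is measured is the change of the kind of energy, not the error of the harmonic treatment.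

The rule, applied to this pair, misses by 0.1 kcal/mol, within the 1.0 kcal/mol allowed; in electronic energy as in free energy, the lower reaction energy belongs to the ethoxycarbonyl member.

How often such an estimate holds was counted on some computed cases of the class; for further cases it may hold less often.

On the same geometries the more reliable ωB97M-V/def2-TZVP gives electronic reaction energies of -51.0 kcal/mol for the 3-fluorophenyl member and -51.8 kcal/mol for the ethoxycarbonyl member.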